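Question: for the step `C/[N:1]=[C:6](\C(F)(F)F)[CH-:4][N+:2]#[C:7]C1CCCC1>>C[n:1]1[c:6](C(F)(F)F)[cH:4][n:2][c:7]1C1CCCC1`, which bonds change, where does the transition state lie, and how high is the barrier?

The one bond to be made is C7-N1, and none has to break outright. C7-N2 is drawn as a triple bond in the reactant, C6-N1 as a double bond and C4-C6 as a single bond; in the product, each of them is a bond of the ring. As drawn, from left to right, this step is a ring closure of a C-imidoyl nitrile ylide to an imidazole. The product has a five-membered ring. N1 carries the methyl group, C6 the trifluoromethyl group and C7 the cyclopentyl group. C4 bears one hydrogen and the formal negative charge, and N2 bears the formal positive charge.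

How close have N1 and C7 come at the saddle point? The calculation locates a saddle point with a single imaginary frequency of 115i cm-1. The optimised structure has C7-N1 at 2.67 Å at the transition state, and the closed ring has C7-N1 at 1.38 Å at the product end of the path.

By bond order is meant the Wiberg bond order in the IAO basis, by charge the IAO charge, at B3LYP-D3(BJ)/def2-SVP. How much of the new bond exists at the saddle point? This structure carries a C7-N1 bond order of 0.18 at the transition state, and C7-N1 has made 7% of its change in bond order. What of the bonds along the chain? They stand at a C4-C6 bond order of 1.20, a C7-N2 bond order of 2.17 and a C6-N1 bond order of 1.67. Where between reactant and product does this point lie? The transition state is early.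

What happens to the charges on the two atoms that join? N1 has a charge of -0.32 e on N1 at the reactant end of the path and a charge of -0.33 e on N1 at the transition state. C7 has a charge of 0.07 e on C7 at the reactant end of the path and a charge of 0.13 e on C7 at the transition state.

How high is the climb to this point? What follows is electronic energy at PBE0-D3(BJ)/def2-TZVP on geometries from B3LYP-D3(BJ)/def2-SVP in the gas phase, with each barrier counted from the minimum at the reactant end of the path, wherever nothing else is named. The calculation gives a barrier of 1.3 kcal/mol above the minimum at the reactant end of the path, in electronic energy at PBE0-D3(BJ)/def2-TZVP//B3LYP-D3(BJ)/def2-SVP in the gas phase. What does a surrounding medium do to the barrier? Going from the gas phase to the SMD (solvation model based on density) continuum model of acetonitrile at B3LYP-D3(BJ)/def2-SVP, in electronic energy, moves the barrier, counted from the reactant at its lowest located minimum, by 0.7 kcal/mol: the two values count as about the same.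

Where does the step end? The closure of the ring comes with a reaction energy that comes to -62.9 kcal/mol between the minima at the two ends of the path, in electronic energy at PBE0-D3(BJ)/def2-TZVP//B3LYP-D3(BJ)/def2-SVP in the gas phase.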